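`C[c:7]1[nH][c:6](=O)[nH:2][c:9]1N`

Look at the ring of four atoms in which everything happens at the saddle point: N2, C6, C7 and C9. Here is the step as drawn, `C[c:7]1[nH][c:6](=O)[nH:2][c:9]1N>>[H]/[N:2]=[C:9](\N)[C@@:7]1(C)N[C:6]1=O`. Trace the labels with me. In `C[c:7]1[nH][c:6](=O)[nH:2][c:9]1N` the carbonyl carbon C6 is held between two ring nitrogens, and one of them is N2, which is in turn joined to C9, the carbon that carries the amino group. C9 is joined to C7, the carbon with the methyl group. What has to happen to reach `[H]/[N:2]=[C:9](\N)[C@@:7]1(C)N[C:6]1=O`? The bond N2-C6 breaks, and the bond C6-C7 forms. The five-membered ring is gone, and C6, C7 and the other nitrogen now make a three-membered ring that keeps the carbonyl group. N2 stays on C9, and N2-C9 rises to a double bond, while C9-C7 drops to a single bond. So you see C6 passing from N2 to C7 across the four reacting atoms.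

Now to the energies, and you need the convention before any number: barriers are counted from the minimum at the reactant end of the path; unless something else is named they are given in electronic energy, in the gas phase, at B3LYP-D3(BJ)/def2-SVP. The geometries of the saddle point and of the minima on both sides were found at B3LYP-D3(BJ)/def2-SVP, and every further level is a single point on those geometries. How high is the climb? The calculation gives a barrier in electronic energy above the minimum at the reactant end of the path at B3LYP-D3(BJ)/def2-SVP in the gas phase that comes to 74.9 kcal/mol. And where does the path end? The calculation gives a 44.4 kcal/mol reaction energy in electronic energy between the minima at the two ends of the path at B3LYP-D3(BJ)/def2-SVP in the gas phase.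

How much do these numbers move when the level changes? Take the next level in turn. There the calculation gives a barrier in electronic energy above the minimum at the reactant end of the path at M06-2X/def2-TZVP//B3LYP-D3(BJ)/def2-SVP in the gas phase that comes to 75.3 kcal/mol. Set against the geometry's own level, in electronic energy in the gas phase, the change from B3LYP-D3(BJ)/def2-SVP to M06-2X/def2-TZVP//B3LYP-D3(BJ)/def2-SVP moves the barrier, counted from the minimum at the reactant end of the path, by 0.4 kcal/mol, which counts as about the same. For the two ends of the path the calculation gives a 41.8 kcal/mol reaction energy in electronic energy between the minima at the two ends of the path at M06-2X/def2-TZVP//B3LYP-D3(BJ)/def2-SVP in the gas phase.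

What about the third level? For the two ends the calculation gives a 41.5 kcal/mol reaction energy in electronic energy between the minima at the two ends of the path at ωB97M-V/def2-TZVP//B3LYP-D3(BJ)/def2-SVP in the gas phase. For the climb it gives a barrier in electronic energy above the minimum at the reactant end of the path at ωB97M-V/def2-TZVP//B3LYP-D3(BJ)/def2-SVP in the gas phase that comes to 74.2 kcal/mol. Against the geometry's own level, in electronic energy in the gas phase, the change from B3LYP-D3(BJ)/def2-SVP to ωB97M-V/def2-TZVP//B3LYP-D3(BJ)/def2-SVP moves the barrier, counted from the minimum at the reactant end of the path, by 0.6 kcal/mol, which counts as about the same.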